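Student: What does this step have to do, and how high is its barrier?

Tutor: Start with the bonds that have to be made and broken: in `C[C:4](C)(c1ccc(Br)cc1)[C:2](=[O:1])[N-:3][Cl:7]>>C[C:4](C)(c1ccc(Br)cc1)[N:3]=[C:2]=[O:1].[Cl-:7]`, C4-N3 forms, C4-C2 breaks and N3-Cl7 breaks. As drawn, from left to right, this step is a Hofmann rearrangement of an N-haloamide anion to an isocyanate and a halide ion.

Read the reactant atom by atom. C4 carries two methyl groups and a bromophenyl ring, and on the left it is bonded to the carbonyl carbon C2. C2 holds O1 and N3. N3 carries the formal negative charge and also Cl7. On the left, C4-C2 is a single bond, and N3-Cl7 is a single bond as well.

Now read the right side. N3 is bonded to C4, and C2 sits between N3 and O1 in a chain of two double bonds, `C[C:4](C)([N:3]=[C:2]=[O:1])c1ccc(Br)cc1`. Cl7 has left as the chloride ion `[Cl-]`, and the formal negative charge has gone with it. C2-N3 rises to a double bond. C2 is bonded to both N3 and O1 on both sides of the arrow, so the chain of O1, C2 and N3 stays whole. The methyl groups and the ring stay on C4 as well, and C4 swaps its partner: C2 on the left, N3 on the right.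

Keep those three bonds in view from here on. Two conventions come before any number. The setting, unless another is named: electronic energy, B3LYP-D3(BJ)/ma-def2-SVP (with p functions on hydrogen), a conductor-like polarizable continuum model of water, with a barrier measured from the minimum at the reactant end of the path; the geometries were optimised in that medium too. Charges are IAO charges and bond orders are Wiberg bond orders in the IAO basis.

Where on the stretch in which the bonds change does the transition state lie? 28% of the stretch of the path in which the bonds change lies before the transition state. Watch C4, N3 and Cl7 at that place: the point at 28% of the stretch of the path in which the bonds change has an electronic energy at B3LYP-D3(BJ)/ma-def2-SVP (with p functions on hydrogen) in a conductor-like polarizable continuum model of water of 13.8 kcal/mol above the minimum at the reactant end of the path, with 2.26 Å for C4-N3 (bond order 0.20), 1.84 Å for C4-C2 (0.50), 2.36 Å for N3-Cl7 (0.36).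

How high is that barrier? The calculation finds a 13.8 kcal/mol barrier at B3LYP-D3(BJ)/ma-def2-SVP (with p functions on hydrogen) in a conductor-like polarizable continuum model of water, in electronic energy, above the minimum at the reactant end of the path. Next to it stands a 22.6 kcal/mol barrier at ωB97M-V/def2-TZVP//B3LYP-D3(BJ)/ma-def2-SVP (with p functions on hydrogen) in a conductor-like polarizable continuum model of water, in electronic energy, above the minimum at the reactant end of the path.

How far have the three bonds moved at the transition state? At the transition state the three forming and breaking bonds stand, on average, at 41% of their change in bond order; under 40% counts as early and over 60% as late, so it is central; the per cent of the stretch measures something else, the place on the way.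

Which bond stands furthest along there? At the transition state, N3-Cl7 is further along than C4-N3, and at the transition state, N3-Cl7 is further along than C4-C2.

And do the bonds change together or one after the other? Along the path C4-N3 lags behind N3-Cl7.

Where along the stretch does each of the three reach its midway mark? N3-Cl7 is half changed at 25% of the stretch of the path in which the bonds change, C4-C2 is half changed at 31% of that stretch, and C4-N3 is half changed at 59% of that stretch. Along the path the bonds change in one stage.

Turn now to C4, N3 and Cl7 once more: the point at 98% of the stretch of the path in which the bonds change has an electronic energy at B3LYP-D3(BJ)/ma-def2-SVP (with p functions on hydrogen) in a conductor-like polarizable continuum model of water of 31.4 kcal/mol below the minimum at the reactant end of the path, with 1.53 Å for C4-N3 (bond order 0.84), 2.24 Å for C4-C2 (0.04), 3.17 Å for N3-Cl7 (0.01). From the point at 98% of that stretch the energy has 17.8 kcal/mol yet to fall to the minimum at the product end of the path. The step carries a reaction energy of -49.2 kcal/mol at B3LYP-D3(BJ)/ma-def2-SVP (with p functions on hydrogen) in a conductor-like polarizable continuum model of water, in electronic energy, between the minima at the two ends of the path. On the same geometries the more reliable ωB97M-V/def2-TZVP gives this step a reaction energy of -41.7 kcal/mol.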